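On seeing `C[C:2]1([C:7](=O)C2OCCO2)[CH:6]=[CH:9][CH:4]=[CH:1]1>>C[C:2]1=[CH:1][CH:4]=[CH:9][C@@H:6]1[C:7](=O)C1OCCO1`, the forecaster thought of one group stepping over to the neighbouring ring carbon. As drawn, from left to right, this step is a [1,5]-sigmatropic shift of an acyl group around a cyclopentadiene ring.

Draw it out and the moves are easy to follow. The ring has five carbons. In the reactant, C2 is its saturated carbon, and it carries a methyl group and the ketone carbon C7. C7 in turn is joined to a second five-membered ring, one with two oxygens in it. The double bonds of the carbon ring are C6-C9 and C4-C1. In the product, C7 sits on C6, which now has a hydrogen and is the new saturated carbon, while the methyl group stays on C2. So C7-C2 breaks and C7-C6 forms. On the drawing, C2-C1 and C9-C4 rise to double bonds, and C6-C9 and C4-C1 drop to single bonds.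

The forecaster pictured a concerted event, with C7 lying over the ring edge between C2 and C6 and weakly bound to both. The forecaster argued that an acyl group should be a good migrator here. It reasoned that the carbonyl could take electron density from the diene in this bridged geometry, which should bring the barrier well below that of a simple alkyl group. The forecaster expected the ring with the two oxygens to help further by making C7 a better acceptor. Even so, the climb was expected to stay clearly above that of a hydrogen shift on an ordinary cyclopentadiene. The forecaster reasoned that C7 would interact with both ring carbons in a nearly symmetric way. It expected a central transition state, with both bonds long and partial and the breaking bond C7-C2 slightly shorter than the forming bond C7-C6.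

Now for the optimised structures, starting with the bond that has to go. The reactant has C7-C2 at 1.54 Å at the reactant end of the path. At the saddle point, the calculation has C7-C2 at 1.85 Å at the transition state. The forecast of 2.08 Å for C7-C2 was 0.23 Å too long.

Next comes the new bond, read from the other side of the path. The product has C7-C6 at 1.53 Å at the product end of the path, and the saddle point has C7-C6 at 1.85 Å at the transition state. The forecast of 2.16 Å for C7-C6 was 0.31 Å too long. Put next to each other, C7-C6 at the transition state, 1.85 Å, and C7-C2, 1.85 Å, are about the same.

Lengths tell only part of the story, and a synthetic chemist will also want to know how much bonding is left. For that, charges are IAO charges and bond orders are Wiberg bond orders in the IAO basis, at B3LYP-D3(BJ)/def2-SVP. The saddle point has C7-C2 with a bond order of 0.46 at the transition state and C7-C6 with a bond order of 0.46. Around the ring it has C2-C1 with a bond order of 1.28 and C9-C4 with a bond order of 1.42. The ring also carries C6-C9 with a bond order of 1.33 and C4-C1 with a bond order of 1.45.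

What does the route look like from end to end? The path has a single stage, and along the path C7-C2 and C7-C6 change together. How far have the two bonds come at the top? C7-C2 has covered 50% of the way to its product bond order at the transition state, and C7-C6 has covered 47% of the way to its product bond order. The two forming and breaking bonds have made 49% of their change in bond order on average. The blind forecast that the transition state would be central holds: the transition state is central.

That leaves the energy, the part that tells a chemist what the step will cost. Here the level is B3LYP-D3(BJ)/def2-TZVP//B3LYP-D3(BJ)/def2-SVP in the gas phase, energies are told in electronic energy and a barrier is measured from the minimum at the reactant end of the path, save where something else is named. The step as a whole has a reaction energy that comes to -3.2 kcal/mol between the minima at the two ends of the path, in electronic energy at B3LYP-D3(BJ)/def2-TZVP//B3LYP-D3(BJ)/def2-SVP in the gas phase. Swapping the surroundings is a quick test on the climb. At B3LYP-D3(BJ)/def2-SVP, in electronic energy, the SMD (solvation model based on density) continuum model of acetonitrile in place of the gas phase moves the barrier, counted from the reactant at its lowest located minimum, by 0.2 kcal/mol: the two values count as about the same. At B3LYP-D3(BJ)/def2-SVP, in electronic energy, the SMD (solvation model based on density) continuum model of toluene in place of the gas phase moves the barrier, counted from the reactant at its lowest located minimum, by 0.0 kcal/mol: the two values count as about the same. Then comes the height of the climb itself, across several methods. One set of structures, the saddle point and the minima on both sides as optimised at B3LYP-D3(BJ)/def2-SVP, gives a barrier in electronic energy above the minimum at the reactant end of the path in the gas phase of 18.7 kcal/mol at B3LYP-D3(BJ)/def2-SVP, 18.6 kcal/mol at B3LYP-D3(BJ)/6-31G(d), 16.4 kcal/mol at PBE0-D3(BJ)/def2-SVP, 20.4 kcal/mol at ωB97X-D/6-311+G(d,p) and 19.2 kcal/mol at B3LYP-D3(BJ)/def2-TZVP. The blind forecast of 23.0 kcal/mol for the barrier in electronic energy above the minimum at the reactant end of the path at B3LYP-D3(BJ)/def2-TZVP//B3LYP-D3(BJ)/def2-SVP in the gas phase was 3.8 kcal/mol too high.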